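I start with the groups around the reacting atoms in `[BH3-:1][NH3+:3].CC(C)[C:5](C1CC1)=[O:7]>>[BH2:1][NH2:3].CC(C)[C@@H:5](C1CC1)[OH:7]`. C5 carries an isopropyl group and a cyclopropyl group, and its double bond goes to O7. B1 bears three hydrogens, H1 among them. N3 bears three hydrogens too, H3 among them. B1 and N3 are bonded to each other, with a formal negative charge on B1 and a formal positive charge on N3.

As drawn, from left to right, this step is a transfer of two hydrogens from an amine borane to a carbonyl group.

I name the players next. Partner A is `[BH3-:1][NH3+:3]`, which bears H1, B1, N3 and H3, and partner B is `CC(C)[C:5](=[O:7])C1CC1`, which bears C5 and O7.

What has to change? H1-C5 forms and H3-O7 forms. B1-H1 breaks and H3-N3 breaks. C5-O7 drops to a single bond. I count two bonds forming and two breaking.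

Before I talk about progress, I fix the terms: bond orders are Wiberg bond orders in the IAO basis and charges are IAO charges, at B3LYP-D3(BJ)/def2-SVP.

Now the forecast from the structures alone. The forecaster reasoned that the move of H3 from N3 to O7 should be short and close to thermoneutral. The forecaster reasoned that the departure of H1 from B1 should cost the most. It expected H3-O7 to be rather short already at the transition state. It expected B1-H1 to be moderately stretched and H1 to stay away from C5. The forecaster concluded that H3-O7 would be further along than B1-H1.

The groups on C5 come in for the height. The forecaster reasoned that the isopropyl group and the cyclopropyl group would both donate electrons to C5. It thought that the cyclopropyl group should reduce the pull of C5 on H1. The forecaster concluded that neither group would help and expected a raised barrier.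

Now I go to the transition state. The optimised structure has H3-O7 at 1.31 Å and H1-C5 at 1.39 Å and H3-N3 at 1.18 Å and B1-H1 at 1.37 Å at the transition state. On the new bond to oxygen, the forecast of 1.25 Å for H3-O7 came out 0.06 Å too short, which counts as a hit. The forecast of 1.35 Å for B1-H1 came out 0.02 Å too short, which counts as a hit.

Where did the two breaking bonds start? The path opens with H3-N3 at 1.03 Å at the reactant end of the path and B1-H1 at 1.23 Å.

How far has the hydrogen on nitrogen come? H3-O7 stands at 34% of its change in bond order at the transition state, and H3-N3 stands at 34% of its change in bond order. H3-O7 and H3-N3 are about equally far along at the transition state. Along the path H3-O7 and H3-N3 change together.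

Next I take the hydrogen on boron. H1-C5 stands at 44% of its change in bond order at the transition state, and B1-H1 stands at 47% of its change in bond order. B1-H1 and H1-C5 are about equally far along at the transition state.

The blind forecast that H3-O7 would be further along than B1-H1 at the transition state has the numbers leaning against it: they put B1-H1 ahead, though not by enough on every measure for a firm call.

Where does the saddle point lie overall? The four forming and breaking bonds have made 40% of their change in bond order on average at the transition state. This is an early transition state, and the path runs in one stage.

Which partner gives electrons? Partner A has given up 0.23 e of charge at the transition state, and partner B has taken up 0.23 e of charge at the transition state.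

I need energies now. The level is ωB97M-V/def2-TZVP//B3LYP-D3(BJ)/def2-SVP in the gas phase and the energies are given in electronic energy, unless something else is named; a barrier is counted from the separated molecules.

What does it cost to bend each partner into shape? The electronic distortion energy of partner B at B3LYP-D3(BJ)/def2-SVP in the gas phase, 16.1 kcal/mol, is smaller than that of partner A, 23.2 kcal/mol.

And what comes back when the two meet? The calculation has an electronic interaction energy of -38.2 kcal/mol between the two distorted partners at the transition state at B3LYP-D3(BJ)/def2-SVP in the gas phase.

How high is the step? The climb comes out as a barrier in electronic energy above the separated molecules at ωB97M-V/def2-TZVP//B3LYP-D3(BJ)/def2-SVP in the gas phase that comes to 7.0 kcal/mol.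

The blind forecast of 25.0 kcal/mol for the barrier in electronic energy above the separated molecules at ωB97M-V/def2-TZVP//B3LYP-D3(BJ)/def2-SVP in the gas phase came out 18.0 kcal/mol too high.

Where does the step end? The far side of the path brings a reaction energy in electronic energy between the separate, relaxed molecules of the two sides at ωB97M-V/def2-TZVP//B3LYP-D3(BJ)/def2-SVP in the gas phase that comes to -16.1 kcal/mol.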